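How high is the barrier when one aromatic ring has to turn past another? Before any number, go to the drawing and take the two molecules side by side. The first is `C(CCC)N(c1nc(C)[n:4][c:5]2c1n[n:1][n:8]2-[c:2]1[c:3](C)cc(C)n[c:7]1[CH3:6])CC`, compound P. The second is `[CH3:16][c:12]1[c:14]([c:11](cc(c1)C)[CH3:13])-[n:9]1[c:15]2[n:18]c(C(F)(F)F)c(CN(C)Cc3ccccc3)n2c[c:10]1[Cl:17]`, compound Q. Both energies and geometries stem from a neural network potential, OrbMol v2. What happens in each of them? The step, each time, is a rotation about the bond between two aromatic rings, through the flat form. What is alike at the moving part? In both drawings the bond runs from a nitrogen of a five-membered ring, N8 or N9, to a carbon of a six-membered ring, C2 or C14, and that six-membered ring carries a methyl group on the atom opposite the axis. What differs there? In compound P the five-membered ring holds three nitrogens and shares an edge with a six-membered ring that holds two; in compound Q it holds two nitrogens and shares an edge with a second five-membered ring. The six-membered ring at the other end of the bond contains a nitrogen in compound P and carbon alone in compound Q. Compound P also has a butyl and an ethyl group on an amino nitrogen of its fused six-membered ring; compound Q has, on its second five-membered ring, a trifluoromethyl group and a methylene link to a nitrogen bearing a methyl and a benzyl group.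

Watch the four atoms at each axis, the neighbours that must slide past one another. Begin with compound P. Next to the axis of compound P, C5 belongs to a fused ring, N1 is bare, C3 bears a methyl group and C7 bears a methyl group. In the flat form of compound P C5 lines up with C7, and N1 with C3. The twist of one ring against the other of compound P goes from about 70° at the outset to 5° at the top and to about 70° at the finish. At the top, where C5 of compound P meets C7, N4···H6 is down to 2.39 Å.

Turn next to compound Q. Of the four atoms beside the axis of compound Q, C10 bears a chlorine, C15 belongs to a fused ring, C11 bears a methyl group and C12 bears a methyl group. In the flat form of compound Q C10 lines up with C12, and C15 with C11. At the outset the twist of one ring against the other of compound Q is about 80°, at the top 6°, at the finish about 85°. The torsion C10-N9-C14-C11 of compound Q is 178° at the top. At the top, where C10 of compound Q meets C12, Cl17···H16 is down to 2.57 Å. Where C15 of compound Q passes C11, the nearest approach is N18···H13 at 2.38 Å. The angle N9-C14-C11 of compound Q moves from 118° through 119° at the top to 119°. At the outset N9-C14 of compound Q is 1.43 Å, at the top 1.44 Å, at the finish 1.43 Å. The potential stands in for ωB97M-V with def2-TZVPD.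

So how high is each climb? The measure is gas-phase electronic energy, from the starting form. You read off a barrier of 20.0 kcal/mol for compound P, and beside it a 40.6 kcal/mol barrier for compound Q. A single starting conformer stands behind each barrier. End minus start of compound P is 0.1 kcal/mol, too little to call one the lower. A single transition state was located in each molecule, and more may exist. The end of compound Q lies at 0.1 kcal/mol against the start, which counts as level. From compound P to compound Q the barrier goes up by 20.6 kcal/mol. What does that gap take in? The molecules differ in more than the groups next to the axis.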